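`CC(C)(C)C[C@@:8]1([N:2](C)C)[N:5]=[N:7]1`

Nothing new between separate atoms has to be made; two bonds have to break, C8-N5 and C8-N7: `CC(C)(C)C[C@@:8]1([N:2](C)C)[N:5]=[N:7]1>>CC(C)(C)C[C:8][N:2](C)C.[N:5]#[N:7]`. The step drawn here, read from left to right, is a loss of dinitrogen from a diazirine to a carbene.

Note to self on the reactant, `C[N:2](C)[C:8]1(CC(C)(C)C)[N:5]=[N:7]1`: it is one neutral molecule with no formal charge on any atom. Its ring has three members, C8, N5 and N7, and N5 and N7 are joined by a double bond inside that ring. Neither ring nitrogen carries a hydrogen or any other group; each has just its bonds to C8 and to its partner nitrogen. C8 is the saturated ring atom, with four single bonds and no hydrogen. Two of those four go into the ring. The third goes to N2, the nitrogen of a dimethylamino group, which bears two methyl groups. The fourth goes to a methylene carbon, and that methylene leads on to a tert-butyl group. Nothing in the tert-butyl group or the methyl groups changes as drawn.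

Breaking C8-N5 and C8-N7 removes the ring and releases the nitrogen pair. N5-N7 rises to a triple bond in free dinitrogen, `N#N`. The other fragment is the open-chain `C[N:2](C)[C:8]CC(C)(C)C`, where C8 now bears just two neighbours, N2 and the methylene carbon.

On geometries from B3LYP-D3(BJ)/def2-SVP throughout: electronic energies in the gas phase, with barriers from the reactant at its lowest located minimum. 16.1 kcal/mol at B3LYP-D3(BJ)/def2-SVP, 12.6 kcal/mol at B3LYP-D3(BJ)/def2-TZVP: this step's barrier moves by -3.5 kcal/mol between the two. For that change the class's median is -4.4 kcal/mol over 56 steps computed alike; eight of ten lie between -5.3 kcal/mol and -3.3 kcal/mol; this step lies inside that span. Add the class's median to a barrier at B3LYP-D3(BJ)/def2-SVP: in eight of ten or more of these steps the sum lay within 1.1 kcal/mol of the barrier at B3LYP-D3(BJ)/def2-TZVP; on a next step of the class allow for as much. On this step itself 16.1 kcal/mol with the median added gives 11.7 kcal/mol, 0.9 kcal/mol from the 12.6 kcal/mol at B3LYP-D3(BJ)/def2-TZVP: within that allowance; with nothing added the two barriers lie 3.5 kcal/mol apart; this step is one of the 56 steps counted.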